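How high is the barrier for this step? Start from the drawing, a ruthenium hydride complex beside a pyridine aldehyde: `Clc1cccc(-c2ncccc2[CH:4]=[O:5])c1.[RuH:6]<-1<-2<-3<-4<-5<-6([N](S(=O)(=O)C)CC[NH2:1]6)<-[cH]6[cH]1[cH]5[cH]2[cH]3[cH]64>>Clc1cccc(-c2ncccc2[CH2:4][OH:5])c1.[Ru:6]<-1<-2<-3<-4<-56(<-[cH]7[cH]1[cH]5[cH]2[cH]3[cH]47)[N](S(C)(=O)=O)CC[NH:1]6`. As drawn, the step is a transfer of two hydrogens, one from ruthenium and one from nitrogen, to a carbonyl group. What sits on the metal? At the start Ru6 holds benzene and a mesylated ethylenediamine. Ru6 also holds H6, the hydride, and N1 of the diamine holds H1, the proton. In the aldehyde, C4 carries O5 and sits on the pyridine ring, and the neighbouring ring carbon carries a chlorophenyl group. Which bonds take part? In the drawing C4-H6 and O5-H1 form while Ru6-H6 and N1-H1 break. A neural network potential named OrbMol v2 yielded the geometries and energies. At the start and at the end the two drawn molecules form one complex.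

The forecaster saw the drawing, the kind of step, the method and a note on the starting form, and no number. The forecaster judged the hydride on Ru6 electron-rich, given a neutral ring ligand and an anionic sulfonamide nitrogen on the metal, though it reasoned that the mesyl group withdrew some of that density and made H1 on N1 more acidic. It rated the aldehyde a good electrophile, open to attack at C4 and sharpened further by the electron-poor pyridine ring. It expected the starting minimum to hold O5 to H1 through a hydrogen bond already, which left the partners organised for a concerted cyclic transfer with little reorganisation. In the gas phase, with nothing around to support charge separation, it expected an asynchronous saddle point, the hydride moving first from Ru6 to C4 while H1 stayed mostly on N1 and tightened its hold on O5. The forecaster also reasoned that the aromatic ring on C4, facing the benzene ligand, added a modest attraction, and that the chlorophenyl twist cost little. It judged that the electrophilic aldehyde and the ready hydrogen bond outweighed the cost of stretching the metal-hydride bond, and it committed to a small barrier and an early-to-middle saddle point. It reasoned that the soft metal-hydride bond stretched little before the hydride was handed over, and that C4-H6 stayed well short of a full bond.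

What did the calculation find? This is a single step of the cycle, from a complex taken as formed. The aromatic ring on C4 faces the ring ligand of Ru6, and the opposite arrangement was not computed. OrbMol v2 aims to copy ωB97M-V/def2-TZVPD, and a small network trained at that level on like steps corrected the electronic energies. The electronic energies include no zero-point energy, and a hydrogen moves in this step. Counting starts at the starting minimum, in gas-phase electronic energy. The path crosses a saddle point 13.2 kcal/mol above the start. The barrier is counted from a single conformer and arrangement of the partners, and a lower one may exist. For the barrier the forecast was 7.0 kcal/mol, 6.2 kcal/mol too low. Where does the step finish? The end lies at -0.7 kcal/mol against the start, which counts as level.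

What does the saddle point look like? C4-H6 is 1.22 Å at the top, and on C4-H6 in the transition structure the forecaster said 1.60 Å, which is 0.38 Å too long. And the metal-hydride bond? Ru6-H6 is 1.90 Å at the top, and on Ru6-H6 at the saddle the forecaster named 1.72 Å, which is 0.18 Å too short. What of the proton? N1-H1 measures 1.17 Å at the top, and at the top O5-H1 measures 1.32 Å. The hydride still bridges metal and carbon at the saddle point, nearer to carbon, while the proton is on the move. How do the hydrogens travel? The angle Ru6-H6-C4 is 150° at the top, and the angle N1-H1-O5 is 167° at the top. And the frame around them? O5-C4 is 1.33 Å at the top, and at the top Ru6-N1 measures 2.09 Å. What stays open? No bond lengths are given for the start and the end, as too few were checked. A stop on the way, at an ion pair in which only the hydride has moved, is not ruled out by this method, and it would mean a second saddle point.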